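A methyl group on one corner of a three-membered ring, and a ring methylene bonded to the neighbouring corner: that is what you find around the reacting atoms of `C1C[CH2:7][C@@H:4]2[C@H]1[C@@H:1]2[CH3:3]>>C1C[CH:7]=[CH:4][C@H]1[CH:1]=[CH2:3].[H][H]`. By its class are meant the steps of two public data sets, computed anew, that share its pattern of bonds formed, broken and changed in order between the same elements.

What is the reactant? It is a bicyclic hydrocarbon, a five-membered ring and a three-membered ring sharing one edge, with six ring carbons in all. C4 is one end of that shared edge. The other end is an unlabelled carbon that bears one hydrogen and has no bond on the list of changes. C1 is the corner of the three-membered ring that stands outside the five-membered ring. It bears one hydrogen and the methyl group, whose carbon is C3. C7 is a methylene of the five-membered ring, bonded to C4 and to another methylene.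

Which hydrogens take part? You want H3, one of the three on the methyl carbon C3, and H7, one of the two on C7.

What has to change? Three bonds break: C3-H3, C7-H7 and the ring bond C1-C4. One bond forms, H3-H7, and that makes a molecule of dihydrogen, the second product. C3-C1 rises to a double bond, and C7-C4 rises to a double bond.

Where does that leave the carbon skeleton? The three-membered ring is gone. The new molecule is a cyclopentene, with C7 and C4 as its double-bond carbons. It bears a vinyl group on the carbon that was the other end of the shared edge: C1 is the vinyl carbon bonded there, and C3 is the methylene end.

And at the saddle point? There the reacting atoms H3, C3, C1, C4, C7 and H7 form a ring of six atoms.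

Counted from the minimum at the reactant end of the path: electronic energies, gas phase, geometries from B3LYP-D3(BJ)/def2-SVP throughout. From M06-2X/def2-TZVP to ωB97M-V/def2-TZVP this step's barrier goes from 72.7 kcal/mol to 72.0 kcal/mol: by -0.7 kcal/mol. Of its class 35 steps are computed alike: for them that move has a median of +1.0 kcal/mol, and eight of ten lie between -0.7 kcal/mol and +2.0 kcal/mol: this step lies at the lower edge of that span. In eight of ten or more of these steps the class's median, added to the barrier at M06-2X/def2-TZVP, gave the barrier at ωB97M-V/def2-TZVP to within 1.7 kcal/mol: on a next step of the class computed alike allow for that much. This step's own sum, 73.7 kcal/mol, misses its barrier at ωB97M-V/def2-TZVP by 1.7 kcal/mol: within the allowance; taken as it is, the barrier at M06-2X/def2-TZVP misses that at ωB97M-V/def2-TZVP by 0.7 kcal/mol; this step is itself among the 35 steps counted.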